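Let us start with what the two drawings give us. Both members are open chains, `C/C=C/C=O` and `N/C=C/C=O`, and both close to a ring of four atoms, `CC1C=CO1` and `NC1C=CO1`. With labels the methyl case reads `C/[CH:4]=[CH:9]/[CH:5]=[O:7]>>C[CH:4]1[O:7][CH:5]=[CH:9]1`. The new bond is C4-O7, which forms. The drawn double bond C9-C4 drops to a single bond, C5-C9 rises to a double bond, and C5-O7 drops to a single bond. The one thing we vary is the group on C4, a methyl group in one member and an amino group in the other. That group sits directly on an atom that takes up a new bond, at the carbon end of C4-O7.

What would one say from the structures alone? The forecaster saw two effects that should pull against each other. It reasoned that the amino group would conjugate through the chain into the carbonyl group and stabilise the open form. It thought that part of this would be given up on the way to the ring, which should by itself make the amino closure harder. Against that, the forecaster pictured a polarised transition state, with O7 expected to turn negative and C4 expected to run short of electrons. A nitrogen lone pair on C4 should steady that carbon in a way a methyl group could not. The forecaster judged the second effect to be the stronger one, and it expected part of the benefit to be cancelled by the conjugation given up in the reactant.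

Before any energy goes on the board, our convention: energies are given in electronic energy at ωB97M-V/def2-TZVP//B3LYP-D3(BJ)/def2-SVP in the gas phase, unless something else is named, and a barrier is counted from the minimum at the reactant end of the path. On which member sits where, the blind forecast that the amino member would have the lower barrier holds: the barrier in electronic energy above the minimum at the reactant end of the path at ωB97M-V/def2-TZVP//B3LYP-D3(BJ)/def2-SVP in the gas phase for the methyl member, 49.8 kcal/mol, is higher than that for the amino member, 35.7 kcal/mol. In the calculation, the barrier in electronic energy above the minimum at the reactant end of the path at ωB97M-V/def2-TZVP//B3LYP-D3(BJ)/def2-SVP in the gas phase of the amino member lies 14.1 kcal/mol below that of the methyl member. The blind forecast of 4.0 kcal/mol for the gap by which the amino member would lie below the other, both barriers taken in electronic energy above the minimum at the reactant end of the path at ωB97M-V/def2-TZVP//B3LYP-D3(BJ)/def2-SVP in the gas phase, came out 10.1 kcal/mol too small.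

Now we look at the two saddle points, beginning with the bond that carries the varied group. A word on definitions: bond orders are Wiberg bond orders in the IAO basis, at B3LYP-D3(BJ)/def2-SVP. For the forming bond, the share of its change in bond order that C4-O7 has made at the transition state of the methyl member, 55%, and that at the transition state of the amino member, 52%, are about the same. The optimised structures have C4-O7 measuring 1.97 Å at the transition state of the methyl member and C4-O7 measuring 1.94 Å at the transition state of the amino member. As to position along the path, the transition state is central in both members. Where does each step end? At the far end of the path, the reaction energy in electronic energy between the minima at the two ends of the path at ωB97M-V/def2-TZVP//B3LYP-D3(BJ)/def2-SVP in the gas phase for the amino member, 28.1 kcal/mol, is higher than that for the methyl member, 24.1 kcal/mol.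

Finally we check the climb on the geometry's own surface. The methyl member has a barrier for the methyl member of 51.4 kcal/mol in electronic energy above the minimum at the reactant end of the path at B3LYP-D3(BJ)/def2-SVP in the gas phase. The amino member has a barrier for the amino member of 38.9 kcal/mol in electronic energy above the minimum at the reactant end of the path at B3LYP-D3(BJ)/def2-SVP in the gas phase.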